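In `[BH3-:8][NH3+:5]` boron B8 is bonded to nitrogen N5; B8 carries three hydrogens, H8 among them, and N5 carries three hydrogens, H5 among them. Both atoms bear a formal charge, negative on B8 and positive on N5. In the aldehyde `[O:6]=[CH:7]Cc1ccoc1` the carbonyl group is C7 double-bonded to O6. C7 carries one hydrogen and a methylene group, and that methylene group joins the carbonyl carbon to a ring. The ring has five members, one of them oxygen. None of its bonds is among those that change.

Reading across the arrow, H8 moves from B8 to C7 and H5 moves from N5 to O6. Two bonds form, H8-C7 and H5-O6, and two break, H5-N5 and B8-H8. C7-O6 drops to a single bond. On the right stand `[BH2:8][NH2:5]`, with no formal charge on B8 or N5, and `[OH:6][CH2:7]Cc1ccoc1`, in which O6 bears the former H5 and C7 bears the former H8.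

The step drawn here, read from left to right, is a transfer of two hydrogens from an amine borane to a carbonyl group.

Three questions are open. Where on the path does the transition state lie? How high is it? Do the bonds change together or one after the other?

Unless something else is named, an energy here is an electronic energy at B3LYP-D3(BJ)/def2-SVP in the gas phase, and a barrier is counted from the complex of the two partners. By bond order is meant the Wiberg bond order in the IAO basis, by charge the IAO charge.

Each of the two hydrogens has two distances to look at, one to the atom that holds it in the reactants and one to the atom that holds it in the products. These four contacts are the thing to watch on the reactant side of the saddle point. At 24% of the stretch of the path in which the bonds change the electronic energy at B3LYP-D3(BJ)/def2-SVP in the gas phase is 6.3 kcal/mol above the complex of the two partners, with H5-O6 at 1.61 Å (bond order 0.13), H8-C7 at 1.73 Å (0.16), H5-N5 at 1.05 Å (0.77), B8-H8 at 1.25 Å (0.79).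

The next place to look is the top of the climb. The transition state lies at 45% of the stretch of the path in which the bonds change. Judged by how far the bond changes have come, the transition state is early. The climb to it comes out as a 9.5 kcal/mol barrier in electronic energy above the complex of the two partners at B3LYP-D3(BJ)/def2-SVP in the gas phase. Beside it stands a 13.5 kcal/mol barrier in electronic energy above the complex of the two partners at ωB97M-V/def2-TZVP//B3LYP-D3(BJ)/def2-SVP in the gas phase.

How do the bonds compare at that saddle point? The two bonds at H8 can be set against the two at H5. At the transition state, B8-H8 and H8-C7 are about equally far along. At the transition state, H5-O6 and H5-N5 are about equally far along. Across the two hydrogens, at the transition state, B8-H8 is further along than H5-N5. H8-C7 is further along than H5-N5 at the transition state.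

Then comes the sequence along the stretch: where does each bond reach its midpoint? Of the two bonds at H8, B8-H8 is half changed at 46% of the stretch of the path in which the bonds change, and H8-C7 is half changed at 47% of that stretch. Of the two bonds at H5, H5-O6 is half changed at 51% of that stretch, and H5-N5 is half changed at 52% of that stretch. As for the sequence, along the path the bonds change in one stage.

The path goes on past the saddle point, and the four contacts at H8 and H5 are looked at once again. At 50% of the stretch of the path in which the bonds change the electronic energy at B3LYP-D3(BJ)/def2-SVP in the gas phase is 8.7 kcal/mol above the complex of the two partners, with H5-O6 at 1.27 Å (bond order 0.39), H8-C7 at 1.29 Å (0.54), H5-N5 at 1.23 Å (0.50), B8-H8 at 1.43 Å (0.40). The point at 50% of that stretch is not the path's end: its energy stands 27.2 kcal/mol above the minimum at the product end of the path. The step has a reaction energy in electronic energy between the minima at the two ends of the path at B3LYP-D3(BJ)/def2-SVP in the gas phase that comes to -18.5 kcal/mol.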